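Start with the bonds to be made and broken, named by their labelled atoms in `[H]/N=[C:7](/N[O:6][CH3:2])[N:8](C)N>>[H]/N=[C:7](/N[O-:6])[N+:8](C)(N)[CH3:2]`. A carbon-nitrogen bond forms and a carbon-oxygen bond breaks: this step and the other members of its class, steps that start from one molecule, taken from two public data sets and computed anew, share this pattern of bonds. Membership goes by the changing bonds and by which of them share an atom, not by what else the molecule bears; the largest member has 10 non-hydrogen atoms. C2-N8 is the new bond and C2-O6 is the bond lost, and C2 is a methyl carbon on both sides of the arrow. The reactant is a single open-chain molecule built on C7, a carbon that carries three nitrogens. One of these is an imine nitrogen, double-bonded to C7 and bearing one hydrogen. The second bears one hydrogen and links C7 to O6, and O6 holds the methyl carbon C2, which makes a methoxy group on that nitrogen. The third is N8, which bears its own methyl group and an amino group. No formal charge appears anywhere in the reactant. O6 and N8 belong to the same molecule, with the linking nitrogen and C7 between them, so the methyl group passes from one atom to the other within it. In the product N8 has four bonds, two of them to methyl groups, and a formal positive charge, while O6 has one bond, to the linking nitrogen, and a formal negative charge. The geometries come from B3LYP-D3(BJ)/def2-SVP; the barriers, electronic energies in the gas phase, count from the minimum at the reactant end of the path. The barrier of this step: 71.3 kcal/mol at B3LYP/def2-SVP; 69.0 kcal/mol at B3LYP-D3(BJ)/def2-SVP; the move, -2.3 kcal/mol. For that change the class's median is -0.8 kcal/mol over 120 steps computed alike; eight of ten lie between -1.8 kcal/mol and -0.2 kcal/mol; this step lies under the lower end of that span. A median move of -0.8 kcal/mol is less than the scatter around it: the allowance counts for more than the median; take the barrier at B3LYP/def2-SVP of a next step computed alike and add the median of its class; the barrier at B3LYP-D3(BJ)/def2-SVP should lie within 1.0 kcal/mol of that: it held in eight of ten or more of these steps. With nothing added this step's barriers at B3LYP/def2-SVP and at B3LYP-D3(BJ)/def2-SVP lie 2.3 kcal/mol apart; adding the median gives 70.5 kcal/mol and leaves 1.5 kcal/mol: outside the allowance. This step belongs to the 120 steps counted.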